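A hydrogen hopping one atom over: that is how the forecaster pictured this step on seeing the structures. I start there too, with `Nc1cn[cH:4][n:3]c1` going to `NC1=C[NH:3][C-:4]=[N+]=C1`.

I read the drawing. A six-membered ring with two nitrogens. C4 sits between them and carries H4. N3 is its ring neighbour. An amino group hangs on the carbon across the ring. In the product the former H4 sits on N3, and C4 is drawn with a negative formal charge beside a positively charged nitrogen. Two bonds change. C4-H4 breaks. N3-H4 forms. H4, C4 and N3 make a ring of three atoms at the saddle point.

Now the forecast. The forecaster reasoned that H4 would have to cross the edge between C4 and N3 through a tight three-centre arrangement. It expected the amino group to give no direct help to the moving hydrogen. The forecaster held that the product should lie high above the reactant, and that the barrier should exceed that gap by a clear margin. The forecaster inferred that the saddle point would look like the product, so it guessed a late transition state. For the geometry it expected C4-H4 to be stretched, and it expected N3-H4 to be still a little longer than that.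

I turn to the calculation, geometry to begin with. The starting structure has C4-H4 measuring 1.10 Å at the reactant end of the path. The saddle point shows 1.20 Å for N3-H4 and 1.38 Å for C4-H4 at the transition state. So the guess that N3-H4 would still be the longer of the two does not hold. The finished structure has N3-H4 measuring 1.02 Å at the product end of the path.

How far have the bonds gone at that point? A word on the bookkeeping: the charges are IAO charges and the bond orders are of Wiberg's kind, in the IAO basis, at B3LYP-D3(BJ)/def2-SVP. The calculation gives a bond order of 0.46 for N3-H4 at the transition state and a bond order of 0.40 for C4-H4. On the whole, the two forming and breaking bonds have made 55% of their change in bond order on average. As for the course of the path, along the path the bonds change in one stage.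

I check the charges next. The moving hydrogen begins with a charge of 0.14 e on H4 at the reactant end of the path. At the top the calculation gives a charge of 0.32 e on H4 at the transition state and a charge of -0.13 e on C4.

Now I need energies. The convention: what follows is electronic energy at ωB97M-V/def2-TZVP on geometries from B3LYP-D3(BJ)/def2-SVP in the gas phase wherever nothing else is named, with each barrier counted from the minimum at the reactant end of the path. For the climb, the same saddle point gives a barrier in electronic energy above the minimum at the reactant end of the path in the gas phase of 93.3 kcal/mol at B3LYP-D3(BJ)/def2-SVP, 93.5 kcal/mol at M06-2X/def2-TZVP and 93.0 kcal/mol at ωB97M-V/def2-TZVP. For the whole step the calculation gives a reaction energy of 50.8 kcal/mol in electronic energy between the minima at the two ends of the path at ωB97M-V/def2-TZVP//B3LYP-D3(BJ)/def2-SVP in the gas phase.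

I go through the guesses one by one. On the height of the climb: the blind forecast of 74.0 kcal/mol for the barrier in electronic energy above the minimum at the reactant end of the path at ωB97M-V/def2-TZVP//B3LYP-D3(BJ)/def2-SVP in the gas phase came out 19.0 kcal/mol too low. On where the saddle point lies: the blind forecast that the transition state would be late does not hold: the saddle point is central. On the new bond: the blind forecast of 1.34 Å for N3-H4 at the transition state came out 0.14 Å too long, which counts as a hit. On the old bond: the forecast of 1.32 Å for C4-H4 came out 0.06 Å too short, which counts as a hit.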